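`C[C:7]1(C)[CH:4]=[C:6](c2cc(F)cc(F)c2)[CH:5]=[CH:8][S:3]1>>C[C:7](C)=[CH:4]/[C:6](c1cc(F)cc(F)c1)=[CH:5]\[CH:8]=[S:3]`

`C[C:7]1(C)[CH:4]=[C:6](C(F)(F)F)[CH:5]=[CH:8][S:3]1>>C[C:7](C)=[CH:4]/[C:6](C(F)(F)F)=[CH:5]\[CH:8]=[S:3]`

The pair shown is made of two reactions of a single class: from left to right as drawn, a six-electron ring opening of a 2H-thiopyran, in which the bond from sulfur to the saturated ring carbon breaks, to an open-chain thiocarbonyl compound with a cis middle double bond each time.

The single change between the two structures is the group on C6: the 3,5-difluorophenyl member carries a 3,5-difluorophenyl group there, attached through a ring carbon of that group, and the trifluoromethyl member carries a trifluoromethyl group, attached through its carbon. On the left-hand side of each reaction stands a six-membered ring of one sulfur and five carbons. Its atoms run S3, C7, C4, C6, C5, C8 and back to S3, and C7 is the saturated ring carbon, bearing two methyl groups. On the right-hand side stands an open chain of these six atoms in the sequence C7, C4, C6, C5, C8, S3, with the two methyl groups at the C7 end and a thiocarbonyl group at the sulfur end. S3-C7 breaks and is gone from the right-hand side. C7-C4 rises to a double bond, C6-C5 rises to a double bond, and S3-C8 rises to a double bond. C4-C6 drops to a single bond, and C5-C8 drops to a single bond. The changed group sits on C6 on both sides, directly on an atom whose bonds change. Two bonds separate C6 from C7, and three separate it from S3.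

Structures are not part of the comparison: reactants and products are the gas-phase ones in both media; only the medium changes; the reaction energies stay electronic and at B3LYP-D3(BJ)/def2-SVP; one definition serves both members: right-hand side less left-hand side, taken between the reactant and the product, each at its lowest located minimum; reaction energies are ranked with their signs, the more negative being the lower, and not ranked at 1.0 kcal/mol or less apart. The 3,5-difluorophenyl member's reaction energy in the gas phase amounts to 13.2 kcal/mol, the trifluoromethyl member's to 16.1 kcal/mol: a difference of 2.9 kcal/mol, and the 3,5-difluorophenyl member lies lower. The reaction energies in a conductor-like polarizable continuum model of toluene are 12.5 kcal/mol (the 3,5-difluorophenyl member) and 15.8 kcal/mol (the trifluoromethyl member); the difference comes to 3.3 kcal/mol, and the lower value belongs to the 3,5-difluorophenyl member. Run the trifluoromethyl member's reaction forwards and the 3,5-difluorophenyl member's backwards, on paper: the energy of that exchange is the trifluoromethyl member's reaction energy less the 3,5-difluorophenyl member's. Putting the conductor-like model of toluene in place of the gas phase shifts the 3,5-difluorophenyl member's reaction energy by -0.7 kcal/mol and the trifluoromethyl member's by -0.3 kcal/mol; the difference between the two changes by 0.4 kcal/mol, from +2.9 kcal/mol to +3.3 kcal/mol. From 205 reactions of this class 222 pairs were formed and counted: the median shift of a reaction energy is 0.7 kcal/mol in size, the median change of a difference 0.3 kcal/mol; eight in ten differences change by 0.6 kcal/mol or less; a lower member can be named in the gas phase in 181 pairs: in the conductor-like model of toluene the same member is lower in 177, the other in none, and the call is too close in 4; that count includes this pair. For a pair of the class that was not counted, the difference in the conductor-like model of toluene can be put equal to the one in the gas phase, a rule that is off by 0.6 kcal/mol or less eight times out of ten; of the 181 ranked pairs the ranking survives in 177; single reaction energies are shifted at least twice as much, 0.7 kcal/mol against 0.3 kcal/mol in the median; the counts compare one setting with the other and give no verdict on the continuum model. This pair's own difference changes by 0.4 kcal/mol between the two settings, within the rule's 0.6 kcal/mol; the 3,5-difluorophenyl member stays the lower member, in the gas phase and in the conductor-like model of toluene.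

How often such an estimate holds was counted on some computed cases of the class; for further cases it may hold less often.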